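`C/[N+:8]([CH2-:7])=[CH:2]\[C:1](C)=O.c1cncc([C:6]#[CH:5])c1>>C[N:8]1[CH2:7][CH:5]=[C:6](c2cccnc2)[C@@H:2]1[C:1](C)=O`

`C=C/[CH:2]=[N+:8](\C)[CH2-:7].c1cncc([C:6]#[CH:5])c1>>C=C[C@H:2]1[N:8](C)[CH2:7][CH:5]=[C:6]1c1cccnc1`

Taken from left to right as drawn, the one reaction is a 1,3-dipolar cycloaddition of an azomethine ylide to an alkyne and so is the other.

Both reactions start from the same alkyne and end in the same kind of ring. The alkyne `[CH:5]#[C:6]c1cccnc1` is a pyridine ring carrying a triple bond: C6 holds the pyridine ring and C5 holds a hydrogen. Its partner on the left-hand side is a chain of three atoms, C2, N8 and C7, in which N8 bears a methyl group and a plus charge, C7 is a methylene end with a minus charge, and C2 is double-bonded to N8. On the right-hand side of each reaction stands one neutral molecule with a ring of five atoms: N8, C7, C5, C6 and C2. Two bonds are new there, C2-C6 and C7-C5, and the drawing shows none broken outright. C6-C5 is triple on the left and double on the right. The carbon-nitrogen double bond at C2 is drawn single on the right, and the two formal charges are gone. The one group that differs sits on C2. In the acetyl member it is an acetyl group, joined through its carbonyl carbon C1; in the vinyl member it is a vinyl group. C2 is an atom that gains a new bond, so the changed group stands directly on a reacting atom on the left-hand side, and on the right-hand side it stands on the ring carbon between N8 and C6.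

The same structures, optimised at B3LYP-D3(BJ)/def2-SVP, are used for both kinds of energy, and the harmonic frequencies come from that level; the reaction energies compared come from the single level B3LYP-D3(BJ)/def2-SVP, for the gas phase; two reaction energies within 1.0 kcal/mol of each other are too close to call; otherwise the more negative one is named as the lower; one definition serves both members: right-hand side less left-hand side, taken between the separate, relaxed molecules of the two sides; in the zero-point-corrected energy each molecule's electronic energy is raised by the zero-point energy of its harmonic vibrations.

The reaction energies in electronic energy are -72.4 kcal/mol (the acetyl member) and -78.0 kcal/mol (the vinyl member); the difference comes to 5.6 kcal/mol, and the lower value belongs to the vinyl member.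

The acetyl member has a reaction energy of -68.3 kcal/mol in the zero-point-corrected energy, the vinyl member one of -73.2 kcal/mol: a difference of 4.9 kcal/mol, and the vinyl member lies lower.

The difference, the vinyl member's reaction energy less the acetyl member's, is itself a reaction energy: that of a formal exchange, the vinyl member's reaction run forwards and the acetyl member's run backwards.

The step from electronic energy to the zero-point-corrected energy changes the reaction energy of the acetyl member by +4.1 kcal/mol and that of the vinyl member by +4.8 kcal/mol: the difference goes from -5.6 kcal/mol to -4.9 kcal/mol, a change of 0.7 kcal/mol.

For 545 pairs from 374 reactions of the class, 0.3 kcal/mol is the median size of a difference's change, 4.8 kcal/mol that of a reaction energy's shift; in eight pairs out of ten the change is 0.7 kcal/mol or less; a lower member is named in electronic energy in 468 pairs; in the zero-point-corrected energy that member stays lower in 458, gives way in none, and the call is too close in 10; that count includes this pair.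

On a further pair from this class, the difference in electronic energy serves as the estimate in the zero-point-corrected energy, to within 0.7 kcal/mol eight times out of ten; in 458 of the 468 ranked pairs the lower member stays the same; for a single reaction energy the median shift is 4.8 kcal/mol, two times the difference's 0.3 kcal/mol or more; the 0.7 kcal/mol reflects how the differences scatter, not how accurate the harmonic treatment is.

Held against that rule, this pair's difference changes by 0.7 kcal/mol, within the rule's 0.7 kcal/mol; the ranking is the same both times: the vinyl member lies lower in electronic energy and in the zero-point-corrected energy.

How often such an estimate holds was counted on some computed cases of the class; for further cases it may hold less often.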